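`C[c:8]1nc[cH:7][n:3][n:4]1.c1cc(C[C:1]#[CH:9])co1`

Two carbon-carbon bonds have to be made, C8-C9 and C7-C1, and two carbon-nitrogen bonds have to be broken, C8-N4 and N3-C7, in the reaction `C[c:8]1nc[cH:7][n:3][n:4]1.c1cc(C[C:1]#[CH:9])co1>>C[c:8]1nc[cH:7][c:1](Cc2ccoc2)[cH:9]1.[N:3]#[N:4]`. One reactant, `C[c:8]1nc[cH:7][n:3][n:4]1`, is a six-membered ring with three nitrogen atoms. C8 carries the methyl group and is bonded to N4 and to the third ring nitrogen. C7 carries a hydrogen and is bonded to N3 and to a ring carbon. N3 and N4 are neighbours in the ring, so C8 and C7 stand opposite each other across it. The other reactant, `[CH:9]#[C:1]Cc1ccoc1`, holds a carbon-carbon triple bond between C1 and C9: C9 is the terminal carbon with its hydrogen, and C1 carries a methylene group that links it to a furan ring. In the drawn product `C[c:8]1[cH:9][c:1](Cc2ccoc2)[cH:7]cn1`, C8 has exchanged N4 for C9 as a ring neighbour, and C7 has exchanged N3 for C1. The new six-membered ring holds one nitrogen atom, and N3 and N4 leave as `N#N`. As drawn, from left to right, this step is a Diels-Alder reaction of a triazine or pyridazine with an alkyne in which dinitrogen leaves in the same kinetic step. From the saddle point the path followed at this level leads down to the aromatic ring and dinitrogen; at the bicyclic adduct's geometry, far below the saddle point, it crosses a nearly flat shelf, falling only a little, without stopping at a minimum: on this path cycloaddition and loss of dinitrogen are one step.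

Two matters stay open: where the transition state lies on the path, and in what order the four bonds change. The bond orders are of Wiberg's kind, in the IAO basis. The setting, unless another is named: electronic energy, B3LYP-D3(BJ)/def2-SVP, the gas phase, with a barrier measured from the complex of the two partners.

Where does the transition state lie? 14% of the stretch of the path in which the bonds change lies before the transition state. And how far have the four bonds moved there? At the transition state the four forming and breaking bonds stand, on average, at 20% of their change in bond order; under 40% counts as early and over 60% as late, so it is early; the per cent of the stretch measures something else, the place on the way. How high is the transition state? The climb comes out as a 27.5 kcal/mol barrier at B3LYP-D3(BJ)/def2-SVP in the gas phase, in electronic energy, above the complex of the two partners. Beside it stands a 28.1 kcal/mol barrier at ωB97M-V/def2-TZVP//B3LYP-D3(BJ)/def2-SVP in the gas phase, in electronic energy, above the complex of the two partners.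

The pairs to look at are C8 with C9 and C7 with C1 for the new bonds, and C8 with N4 and N3 with C7 for the old ones. 14% of the way along the stretch of the path in which the bonds change, the electronic energy at B3LYP-D3(BJ)/def2-SVP in the gas phase lies 27.5 kcal/mol above the complex of the two partners; C8-C9 measures 2.14 Å (bond order 0.36), C7-C1 measures 2.19 Å (0.33), C8-N4 measures 1.39 Å (1.20), N3-C7 measures 1.38 Å (1.27). Which of the two new bonds, C8-C9 or C7-C1, has come further at the transition state? At the transition state, C8-C9 and C7-C1 are about equally far along. And which of the two old ones, C8-N4 or N3-C7? At the transition state, C8-N4 and N3-C7 are about equally far along.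

Do the new bonds and the old ones change at the same time, or one after the other? Along the path C8-C9 changes before C8-N4, and along the path C7-C1 changes before N3-C7. And within each pair? Along the path C8-C9 and C7-C1 change together, and along the path C8-N4 and N3-C7 change together. For the new bonds, C8-C9 reaches half of its change at 24% of the stretch of the path in which the bonds change, and C7-C1 reaches half of its change at 26% of that stretch. For the old bonds, C8-N4 reaches half of its change at 70% of that stretch, and N3-C7 reaches half of its change at 70% of that stretch. The path runs in two stages through a single transition state, with no minimum between them.

Attention returns to C8-N4 and N3-C7, the two bonds that are lost. 99% of the way along the stretch of the path in which the bonds change, the electronic energy at B3LYP-D3(BJ)/def2-SVP in the gas phase lies 62.9 kcal/mol below the complex of the two partners; C8-C9 measures 1.42 Å (bond order 1.31), C7-C1 measures 1.41 Å (1.32), C8-N4 measures 2.33 Å (0.08), N3-C7 measures 2.35 Å (0.08). The path goes on beyond the point at 99% of that stretch: the energy there is still 29.2 kcal/mol above the minimum at the product end of the path. The calculation gives a -92.1 kcal/mol reaction energy at B3LYP-D3(BJ)/def2-SVP in the gas phase, in electronic energy, between the minima at the two ends of the path.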